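Question: how closely can the barrier of the rearrangement `C/[N:9]=[C:8](\O)[CH2:3][N:6]=O>>C[N:9]([N:6]=O)[C:8](O)=[CH2:3]` be estimated from its class of reactions, and where does its own calculation then place it?

What can be said about this barrier before anything is computed for this molecule? The answer starts from the drawings. The reactant `C/[N:9]=[C:8](\O)[CH2:3][N:6]=O` carries a nitroso group on the methylene carbon C3, and C3 is joined to C8, which bears a hydroxyl group and is drawn with a double bond to N9. N9 in turn bears a methyl group. In the product `C[N:9]([N:6]=O)[C:8](O)=[CH2:3]` the nitroso nitrogen N6 sits on N9. One bond forms and one bond breaks: N6-N9 forms, and C3-N6 breaks. The drawings show two further changes along the chain between these ends. C3-C8 rises to a double bond. C8-N9 drops to a single bond. The nitroso group thus moves from one end of the three-atom chain C3, C8, N9 to the other end. The reacting atoms C3, C8, N9 and N6 form a ring of four atoms at the transition state.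

With the bond changes fixed, the reaction can be sorted among its relatives. What makes these reactions one class: N6-N9 forms, C3-N6 breaks, and C3-C8 and C8-N9 change their bond order; one reactant molecule; the RGD1 data set, computed anew at B3LYP-D3(BJ)/def2-SVP. Nothing else is shared by rule. The numbers of the class are counted over 43 of the reactions of this class from the RGD1 data set that we have computed anew, each with a path of our own that joins its two ends.

An energy scale is needed now: the level is ωB97M-V/def2-TZVP//B3LYP-D3(BJ)/def2-SVP in the gas phase and the energies are given in electronic energy, unless something else is named; a barrier is counted from the minimum at the reactant end of the path. On that scale the anchor is a median barrier of the class of 86.4 kcal/mol in electronic energy above the minimum at the reactant end of the path. How do the two ends of the path lie to one another among these relatives? The count gives a median reaction energy of the class of 54.1 kcal/mol in electronic energy.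

What does the card then say for the molecule at hand? Here the class card's estimate of 86.5 kcal/mol for the barrier in electronic energy above the minimum at the reactant end of the path at ωB97M-V/def2-TZVP//B3LYP-D3(BJ)/def2-SVP in the gas phase, made without this reaction, came out 49.1 kcal/mol too high. How reliable is this way of estimating over its own set? The test yields a mean absolute error of 9.7 kcal/mol for the card's own estimate of the barrier in electronic energy (the median of the other members), each member left out in turn, and for 28% of the members the left-out estimate lies within two kcal/mol of the calculated barrier.

Now the molecule's own path. The optimised saddle point stands at a 37.4 kcal/mol barrier in electronic energy above the minimum at the reactant end of the path at ωB97M-V/def2-TZVP//B3LYP-D3(BJ)/def2-SVP in the gas phase. For the two end points the calculation finds a reaction energy of 2.3 kcal/mol in electronic energy between the minima at the two ends of the path at ωB97M-V/def2-TZVP//B3LYP-D3(BJ)/def2-SVP in the gas phase. As to where the saddle point lies along the path, this is a central transition state.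

The lengths remain. How long are the forming and the breaking bond at the saddle points of the relatives? For the forming bond the card records a 10th-percentile N6-N9 length of 1.71 Å at the transition states of the class. For the breaking bond it spans the range between a 10th-percentile C3-N6 length of 1.55 Å and a 90th-percentile C3-N6 length of 1.95 Å. Turned into estimates for this reaction, the class card's estimate of 1.81 Å for N6-N9 at the transition state, made without this reaction, came out 0.22 Å too short, and the class card's estimate of 1.57 Å for C3-N6 at the transition state, made without this reaction, came out 0.75 Å too short. The optimised geometry itself has lengths of 2.03 Å for N6-N9 and 2.32 Å for C3-N6 at the transition state. Which of the two bonds has come further at that point? To speak of progress a measure is required: bond orders are Wiberg bond orders in the IAO basis, at B3LYP-D3(BJ)/def2-SVP. By that measure, at the transition state, C3-N6 is further along than N6-N9.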